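When `C=[O+][O-]` meets `C=Cc1ccoc1`, which vinyl carbon ends up bonded to oxygen, and does the shape of the transition state make any difference?

Two isomers are on the table, and a chemist planning this addition has to know which connection to draw. One connection reads `[CH2:5]=[O+:4][O-:3].c1cc([CH:6]=[CH2:9])co1>>c1cc([C@@H:6]2[O:3][O:4][CH2:5][CH2:9]2)co1`. The other reads `[CH2:5]=[O+:4][O-:3].c1cc([CH:6]=[CH2:9])co1>>c1cc([C@H:6]2[CH2:5][O:4][O:3][CH2:9]2)co1`. In the labels, C5 is the carbon of the small partner, O4 its central oxygen and O3 its terminal oxygen. C6 is the vinyl carbon that carries the furan ring, and C9 is the methylene end of the vinyl group.

Send O3 to C6 and C5 has to go to C9: C5-C9 and O3-C6 form. Send O3 to C9 and C5 has to go to C6: C5-C6 and O3-C9 form. On every route C5-O4 drops to a single bond, and the vinyl bond C6-C9 drops to a single bond as well. Both products carry a five-membered ring with two neighbouring oxygens. In `c1cc([C@H]2CCOO2)co1` the ring carbon bearing the furan is bonded to oxygen, and in `c1cc(C2COOC2)co1` it is bonded to two ring carbons. Each connection comes with an endo and an exo transition state, giving four paths from one starting pair.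

How far have the new bonds come at each transition state, and what barrier goes with each path? Charges are IAO charges and bond orders are Wiberg bond orders in the IAO basis, at B3LYP-D3(BJ)/def2-SVP.

Start with the endo substituted carbon at oxygen path: C5-C9 has made 20% of its change in bond order at the transition state of the endo substituted carbon at oxygen path, and O3-C6 has made 13% of its change in bond order. The vinyl carbons there carry a charge of -0.32 e on C9 and a charge of -0.07 e on C6.

Next comes the exo substituted carbon at carbon path, where C5-C6 has made 21% of its change in bond order at the transition state of the exo substituted carbon at carbon path, and O3-C9 has made 23% of its change in bond order. Its vinyl carbons carry a charge of -0.18 e on C6 and a charge of -0.20 e on C9.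

Then the endo substituted carbon at carbon path, with the same pair of new bonds: C5-C6 has made 20% of its change in bond order at the transition state of the endo substituted carbon at carbon path, and O3-C9 has made 21% of its change in bond order. Here the vinyl carbons carry a charge of -0.16 e on C6 and a charge of -0.21 e on C9.

Finally, the exo substituted carbon at oxygen path returns to the first connection: C5-C9 has made 19% of its change in bond order at the transition state of the exo substituted carbon at oxygen path, and O3-C6 has made 12% of its change in bond order. The vinyl carbons on this path carry a charge of -0.31 e on C9 and a charge of -0.08 e on C6.

Now the energies. Barriers are counted from the separated molecules; unless something else is named they are given in electronic energy, in the gas phase, at ωB97M-V/def2-TZVP//B3LYP-D3(BJ)/def2-SVP. Laid next to each other, the four paths stand in rising order of the barrier in electronic energy above the separated molecules at ωB97M-V/def2-TZVP//B3LYP-D3(BJ)/def2-SVP in the gas phase: the exo substituted carbon at oxygen path, -4.2 kcal/mol; the endo substituted carbon at oxygen path, -2.8 kcal/mol, and the endo substituted carbon at carbon path, -2.3 kcal/mol, and the exo substituted carbon at carbon path, -1.9 kcal/mol, about the same.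

For the two paths that join O3 to C6, the exo substituted carbon at oxygen path is favoured over the endo substituted carbon at oxygen path, of the paths computed. In the calculation, the barrier in electronic energy above the separated molecules at ωB97M-V/def2-TZVP//B3LYP-D3(BJ)/def2-SVP in the gas phase of the exo substituted carbon at oxygen path lies 1.4 kcal/mol below that of the endo substituted carbon at oxygen path.

Turning to the paths that join C5 to C6, the barrier in electronic energy above the separated molecules at ωB97M-V/def2-TZVP//B3LYP-D3(BJ)/def2-SVP in the gas phase of the exo substituted carbon at oxygen path lies 1.9 kcal/mol below that of the endo substituted carbon at carbon path. The exo member of that pair gives a gap of its own: the barrier in electronic energy above the separated molecules at ωB97M-V/def2-TZVP//B3LYP-D3(BJ)/def2-SVP in the gas phase of the exo substituted carbon at oxygen path lies 2.3 kcal/mol below that of the exo substituted carbon at carbon path. The series as a whole spans a range of 2.3 kcal/mol between the lowest and the highest value of the barrier in electronic energy above the separated molecules at ωB97M-V/def2-TZVP//B3LYP-D3(BJ)/def2-SVP in the gas phase in the series.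

And what of the products? The calculation sets the four paths in rising order of the reaction energy in electronic energy between the separate, relaxed molecules of the two sides at ωB97M-V/def2-TZVP//B3LYP-D3(BJ)/def2-SVP in the gas phase: the endo substituted carbon at oxygen path, -69.3 kcal/mol, and the exo substituted carbon at oxygen path, -69.3 kcal/mol, and the endo substituted carbon at carbon path, -68.4 kcal/mol, and the exo substituted carbon at carbon path, -68.4 kcal/mol, about the same.

How evenly do the two new bonds come along on the paths that join C5 to C6? O3-C9 and C5-C6 are about equally far along at the transition state of the endo substituted carbon at carbon path, and O3-C9 and C5-C6 are about equally far along at the transition state of the exo substituted carbon at carbon path.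

Where between the starting pair and the ring do these saddle points stand? The transition state is early in all four paths.

A second set of barriers comes from the method behind the geometries. The paths that join O3 to C6 show a barrier of -5.7 kcal/mol in electronic energy above the separated molecules at B3LYP-D3(BJ)/def2-SVP in the gas phase on the endo substituted carbon at oxygen path and a barrier of -7.0 kcal/mol in electronic energy above the separated molecules at B3LYP-D3(BJ)/def2-SVP in the gas phase on the exo substituted carbon at oxygen path. The paths that join C5 to C6 show a barrier of -4.9 kcal/mol in electronic energy above the separated molecules at B3LYP-D3(BJ)/def2-SVP in the gas phase on the exo substituted carbon at carbon path and a barrier of -5.1 kcal/mol in electronic energy above the separated molecules at B3LYP-D3(BJ)/def2-SVP in the gas phase on the endo substituted carbon at carbon path.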